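`[CH2:9]=[CH:7][CH:3]=[CH2:5].COC(=O)[C:1](Cl)=[CH2:8]`

Let us begin with the bonds. C9-C8 forms and C5-C1 forms; these are the two new bonds between the partners. Within the four-carbon partner, C9-C7 drops to a single bond, C3-C5 drops to a single bond, and C7-C3 rises to a double bond. In the other partner, C8-C1 drops to a single bond.

We write the diene as `[CH2:9]=[CH:7][CH:3]=[CH2:5]` and its partner as `COC(=O)[C:1](Cl)=[CH2:8]`. C1 carries both the chlorine and the ester group, while C8 is a plain methylene end. The product `COC(=O)[C@@:1]1(Cl)[CH2:5][CH:3]=[CH:7][CH2:9][CH2:8]1` is a six-membered carbocycle, and C1 has become a stereocentre in it. At the saddle point the reacting atoms form a ring of six atoms; the diene is s-cis and the approach is exo.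

Now we come to what we want to pin down. How high is the climb to this saddle point? And when we say "the barrier", which number do we mean? Before any value goes on the board we fix our convention: what follows is electronic energy at ωB97M-V/def2-TZVP on geometries from B3LYP-D3(BJ)/def2-SVP in the gas phase wherever nothing else is named, with each barrier counted from the separated molecules.

Under that convention the saddle point stands at a barrier of 17.9 kcal/mol in electronic energy above the separated molecules at ωB97M-V/def2-TZVP//B3LYP-D3(BJ)/def2-SVP in the gas phase.

What do the other levels make of the very same geometries? Side by side, keeping the structures of the saddle point and of the minima on both sides as B3LYP-D3(BJ)/def2-SVP gave them, the barrier in electronic energy above the separated molecules in the gas phase is 11.1 kcal/mol at B3LYP-D3(BJ)/def2-SVP, 16.7 kcal/mol at M06-2X/def2-TZVP, 11.9 kcal/mol at PBE0-D3(BJ)/def2-TZVP and 17.9 kcal/mol at ωB97M-V/def2-TZVP.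

We can also read each against the geometry's own level. For one functional, set against B3LYP-D3(BJ)/def2-SVP, M06-2X/def2-TZVP//B3LYP-D3(BJ)/def2-SVP raises the barrier, counted from the separated molecules, by 5.6 kcal/mol, both in electronic energy in the gas phase.

For the other, set against B3LYP-D3(BJ)/def2-SVP, PBE0-D3(BJ)/def2-TZVP//B3LYP-D3(BJ)/def2-SVP moves the barrier, counted from the separated molecules, by 0.8 kcal/mol, which counts as about the same, both in electronic energy in the gas phase.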